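The molecule as drawn is a bicyclic amine: a four-membered ring that carries a methyl group and a hydroxyl group on one carbon, fused to a three-membered ring that holds the nitrogen. In the product the nitrogen is drawn with a positive charge and a ring carbon with a negative one.

`C[C@@]1(O)C[N:9]2[C@H]1[CH2:8]2>>C[C@@]1(O)C[NH+:9]2[C@H]1[CH-:8]2`

One hydrogen changes its place within the three-membered ring: N9-H8 forms and C8-H8 breaks.

In the order reactant end of the path, transition state, product end, the bonds that change have these Wiberg orders (IAO basis, at B3LYP-D3(BJ)/def2-SVP): N9-H8 0.01, 0.54, 0.89; C8-H8 0.94, 0.36, 0.01.

N9 and C8 are direct neighbours in the three-membered ring, and H8 is held between them at the saddle point. In the calculation, the bonds that form or break have come about equally far at the transition state: between 60% and 63% of their change in bond order.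

The transition state has a single imaginary frequency of 1154i cm-1; of the stretching of the two forming and breaking bonds in that mode C8-H8 makes up the largest share, 63%.

Atom by atom, the IAO charge, at B3LYP-D3(BJ)/def2-SVP, in e at the reactant end of the path, the transition state, the product end: C8 -0.17, -0.36, -0.45; H8 0.15, 0.27, 0.27; N9 -0.31, -0.28, -0.13.

C8 is the methylene carbon of the three-membered ring, bonded to the nitrogen and to the ring-fusion carbon; in the product drawing it keeps one hydrogen and bears the formal negative charge. The computed charges show that on the way to the transition state C8 has become more negative by 0.19 e: the largest such shift among the named atoms.

H8 is one of the two hydrogens on that methylene carbon at the start, and in the product drawing it sits on the ammonium nitrogen. For this atom, on the way to the transition state H8 has become more positive by 0.12 e: the largest such shift among the named atoms.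

The passage of H8 between the two ring neighbours has a barrier in electronic energy above the minimum at the reactant end of the path at ωB97M-V/def2-TZVP//B3LYP-D3(BJ)/def2-SVP in the gas phase that comes to 65.5 kcal/mol.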